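`CO[CH2:7][B:6]1OCCO1.C[C:9](=[O:4])[OH:5]`

Look at what sits on the reacting atoms before anything moves. In the first molecule, B6 bears two ring oxygens and the methylene carbon C7, and C7 carries a methoxy group. In the acid, C9 bears a methyl group and two oxygens, O4 and O5, and O5 holds H5. Now you can read the step as drawn: `CO[CH2:7][B:6]1OCCO1.C[C:9](=[O:4])[OH:5]>>CO[CH3:7].C[C:9]([O:4][B:6]1OCCO1)=[O:5]`.

The step drawn here, read from left to right, is a protonolysis of a carbon-boron bond by a carboxylic acid through a six-membered ring.

Which bonds must change? B6-O4 forms, C7-H5 forms, B6-C7 breaks and H5-O5 breaks.

What would you expect from the structures alone? The forecaster reasoned that the two ring oxygens on B6 would dampen its Lewis acidity. It reasoned that coordination of O4 would be less favorable on that account. The forecaster thought the methoxy group on C7 would make that carbon more willing to accept a proton. The forecaster argued that breaking B6-C7 and protonating a poorly basic carbon would cost energy before the new bonds were well formed. And what of the energy of the whole step? The forecaster argued that a boron-oxygen bond would be much stronger than a boron-carbon bond. It expected the carbon-hydrogen bond to roughly compensate for the lost oxygen-hydrogen bond. The forecaster concluded that the step should be clearly downhill.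

So what does the calculation say? You need its convention in front of you. What follows is electronic energy at ωB97M-V/def2-TZVP on geometries from B3LYP-D3(BJ)/def2-SVP in the gas phase wherever nothing else is named, with each barrier counted from the separated molecules. For this saddle point the calculation arrives at a 24.6 kcal/mol barrier in electronic energy above the separated molecules at ωB97M-V/def2-TZVP//B3LYP-D3(BJ)/def2-SVP in the gas phase. As for the climb, the blind forecast of 30.0 kcal/mol for the barrier in electronic energy above the separated molecules at ωB97M-V/def2-TZVP//B3LYP-D3(BJ)/def2-SVP in the gas phase lies 5.4 kcal/mol over the calculated value.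

Where does the count start? Move the zero, and you read a 34.7 kcal/mol barrier in electronic energy above the complex of the two partners at ωB97M-V/def2-TZVP//B3LYP-D3(BJ)/def2-SVP in the gas phase. How far apart do the two zeros lie? Counted from the complex of the two partners the barrier in electronic energy at B3LYP-D3(BJ)/def2-SVP in the gas phase is 15.5 kcal/mol higher than counted from the separated molecules. The depth of the complex is no sharp number here: in a double-zeta basis close partners borrow each other's basis functions, and that lowers both the complex and the transition state by a few kcal/mol against the separated molecules.

Now turn to the method itself. Keeping the structures of the saddle point and of the minima on both sides as B3LYP-D3(BJ)/def2-SVP gave them, the barrier in electronic energy above the separated molecules in the gas phase is 19.9 kcal/mol at B3LYP-D3(BJ)/def2-SVP, 23.5 kcal/mol at B3LYP-D3(BJ)/6-31G(d), 21.4 kcal/mol at ωB97X-D/def2-SVP, 27.8 kcal/mol at ωB97X-D/def2-TZVP and 24.6 kcal/mol at ωB97M-V/def2-TZVP. Take these one at a time. Going from B3LYP-D3(BJ)/def2-SVP to B3LYP-D3(BJ)/6-31G(d)//B3LYP-D3(BJ)/def2-SVP, in electronic energy in the gas phase, raises the barrier, counted from the separated molecules, by 3.6 kcal/mol. Next, going from B3LYP-D3(BJ)/def2-SVP to ωB97X-D/def2-SVP//B3LYP-D3(BJ)/def2-SVP, in electronic energy in the gas phase, raises the barrier, counted from the separated molecules, by 1.5 kcal/mol. The third comparison is this one: going from B3LYP-D3(BJ)/def2-SVP to ωB97X-D/def2-TZVP//B3LYP-D3(BJ)/def2-SVP, in electronic energy in the gas phase, raises the barrier, counted from the separated molecules, by 7.9 kcal/mol.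

What about surroundings for the molecules? Going from the gas phase to a conductor-like polarizable continuum model of acetonitrile at B3LYP-D3(BJ)/def2-SVP, in electronic energy, raises the barrier, counted from the separated molecules, by 3.7 kcal/mol, and going from the gas phase to the SMD (solvation model based on density) continuum model of acetonitrile at B3LYP-D3(BJ)/def2-SVP, in electronic energy, raises the barrier, counted from the separated molecules, by 2.9 kcal/mol. For the other solvent, going from the gas phase to a conductor-like polarizable continuum model of toluene at B3LYP-D3(BJ)/def2-SVP, in electronic energy, raises the barrier, counted from the separated molecules, by 2.1 kcal/mol, and going from the gas phase to the SMD (solvation model based on density) continuum model of toluene at B3LYP-D3(BJ)/def2-SVP, in electronic energy, raises the barrier, counted from the separated molecules, by 1.6 kcal/mol.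

Where does the step lead? The path ends with a -18.5 kcal/mol reaction energy in electronic energy between the minima at the two ends of the path at ωB97M-V/def2-TZVP//B3LYP-D3(BJ)/def2-SVP in the gas phase. It also carries a -18.5 kcal/mol reaction energy in electronic energy between the minima at the two ends of the path at B3LYP-D3(BJ)/def2-SVP in the gas phase. The calculation also holds a -20.7 kcal/mol reaction energy in electronic energy between the separate, relaxed molecules of the two sides at ωB97M-V/def2-TZVP//B3LYP-D3(BJ)/def2-SVP in the gas phase. The blind forecast of -25.0 kcal/mol for the reaction energy in electronic energy between the separate, relaxed molecules of the two sides at ωB97M-V/def2-TZVP//B3LYP-D3(BJ)/def2-SVP in the gas phase lies 4.3 kcal/mol under the calculated value.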